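For the step `CC[C:6](CC)=[C:1]=O.CO[C:5]#[CH:3]>>CC[C:6]1(CC)[C:1](=O)[CH:3]=[C:5]1OC`, how high is the barrier at each of several levels of theory on one set of optimised structures, and how far does each number stand from that of the level at which those structures were found?

Two bonds have to be made, C6-C5 and C1-C3. In the drawing, C6 carries the two ethyl groups and is double-bonded to C1, which carries the oxygen; C5 carries the methoxy group and C3 the hydrogen. C6-C1 drops to a single bond, and C3-C5 drops from a triple to a double bond. The product holds a four-membered ring of C6, C1, C3 and C5. The step drawn here, read from left to right, is a [2+2] cycloaddition of a ketene with an alkyne to a cyclobutenone.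

The saddle point and the minima on both sides were optimised at B3LYP-D3(BJ)/def2-SVP, and every other level here is a single point on those geometries. What barrier does the geometry's own level give? What barrier does each of the others give? And how far does each of them stand from the first?

The setting, unless another is named: electronic energy, B3LYP-D3(BJ)/def2-SVP, the gas phase, with a barrier measured from the separated molecules. The geometry's own level arrives at a 14.6 kcal/mol barrier at B3LYP-D3(BJ)/def2-SVP in the gas phase, in electronic energy, above the separated molecules. The other levels now come one functional after another, and a functional with two basis sets appears with each in turn. The first single point yields a 21.4 kcal/mol barrier at B3LYP/def2-SVP//B3LYP-D3(BJ)/def2-SVP in the gas phase, in electronic energy, above the separated molecules. Another functional on the same basis set yields an 18.7 kcal/mol barrier at ωB97X-D/def2-SVP//B3LYP-D3(BJ)/def2-SVP in the gas phase, in electronic energy, above the separated molecules. That functional on its second basis set yields a 21.4 kcal/mol barrier at ωB97X-D/def2-TZVP//B3LYP-D3(BJ)/def2-SVP in the gas phase, in electronic energy, above the separated molecules. The last single point, with a third functional and a third basis set, yields a 19.5 kcal/mol barrier at M06-2X/6-31G(d)//B3LYP-D3(BJ)/def2-SVP in the gas phase, in electronic energy, above the separated molecules.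

The other end of the step is the product with its closed ring. What energy separates it from the two starting molecules? The geometry's own level has a -62.7 kcal/mol reaction energy at B3LYP-D3(BJ)/def2-SVP in the gas phase, in electronic energy, between the separate, relaxed molecules of the two sides. The first single point has a -55.7 kcal/mol reaction energy at B3LYP/def2-SVP//B3LYP-D3(BJ)/def2-SVP in the gas phase, in electronic energy, between the separate, relaxed molecules of the two sides. The second has a -69.1 kcal/mol reaction energy at ωB97X-D/def2-SVP//B3LYP-D3(BJ)/def2-SVP in the gas phase, in electronic energy, between the separate, relaxed molecules of the two sides. The third has a -61.9 kcal/mol reaction energy at ωB97X-D/def2-TZVP//B3LYP-D3(BJ)/def2-SVP in the gas phase, in electronic energy, between the separate, relaxed molecules of the two sides. The fourth has a -64.8 kcal/mol reaction energy at M06-2X/6-31G(d)//B3LYP-D3(BJ)/def2-SVP in the gas phase, in electronic energy, between the separate, relaxed molecules of the two sides.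

That leaves the last question, taken in the same order of levels. For the first single point, going from B3LYP-D3(BJ)/def2-SVP to B3LYP/def2-SVP//B3LYP-D3(BJ)/def2-SVP, in electronic energy in the gas phase, raises the barrier, counted from the separated molecules, by 6.8 kcal/mol. For the second, going from B3LYP-D3(BJ)/def2-SVP to ωB97X-D/def2-SVP//B3LYP-D3(BJ)/def2-SVP, in electronic energy in the gas phase, raises the barrier, counted from the separated molecules, by 4.1 kcal/mol. For the third, going from B3LYP-D3(BJ)/def2-SVP to ωB97X-D/def2-TZVP//B3LYP-D3(BJ)/def2-SVP, in electronic energy in the gas phase, raises the barrier, counted from the separated molecules, by 6.8 kcal/mol. For the fourth, going from B3LYP-D3(BJ)/def2-SVP to M06-2X/6-31G(d)//B3LYP-D3(BJ)/def2-SVP, in electronic energy in the gas phase, raises the barrier, counted from the separated molecules, by 4.9 kcal/mol.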